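Which of the four paths by which `CC(C)/[CH:3]=[S+:5]/[O-:1]` adds across the vinyl double bond of `c1coc([CH:7]=[CH2:6])c1` has the lowest barrier, and how do their transition states differ?

Two bonds have to be made, in either of two pairings. C3 and O1 are the atoms that bond on one side, C6 and C7 the atoms that receive them, and C7 is the carbon that carries the furan ring. With the substituted carbon at carbon, C3-C7 and O1-C6 form: `CC(C)/[CH:3]=[S+:5]/[O-:1].c1coc([CH:7]=[CH2:6])c1>>CC(C)[C@@H:3]1[S:5][O:1][CH2:6][C@H:7]1c1ccco1`. With the substituted carbon at oxygen, C3-C6 and O1-C7 form: `CC(C)/[CH:3]=[S+:5]/[O-:1].c1coc([CH:7]=[CH2:6])c1>>CC(C)[C@@H:3]1[S:5][O:1][C@@H:7](c2ccco2)[CH2:6]1`. In both pairings C3-S5 drops to a single bond and C7-C6 drops to a single bond. The drawn product is a ring of five atoms, C3, S5, O1, C6 and C7. Each pairing comes in an exo and an endo form, which gives four named paths: exo substituted carbon at carbon, exo substituted carbon at oxygen, endo substituted carbon at oxygen and endo substituted carbon at carbon. Their products, in that order, are `CC(C)[C@@H]1SOC[C@H]1c1ccco1`, `CC(C)[C@H]1C[C@H](c2ccco2)OS1`, `CC(C)[C@H]1C[C@@H](c2ccco2)OS1` and `CC(C)[C@H]1SOC[C@H]1c1ccco1`.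

Three things are open. How far has each new bond come at each transition state? How high is each barrier? How do the reaction energies compare?

Begin with the geometries. On all four paths the reacting atoms form a ring of five atoms at the transition state. The bond orders are of Wiberg's kind, in the IAO basis, at B3LYP-D3(BJ)/def2-SVP.

The exo substituted carbon at carbon path has C3-C7 and O1-C6 as new bonds. The optimised saddle point has lengths of 2.32 Å for C3-C7 and 2.00 Å for O1-C6 at the transition state of the exo substituted carbon at carbon path. In bond order, C3-C7 has covered 34% of the way to its product bond order, and O1-C6 has covered 43% of the way to its product bond order.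

The exo substituted carbon at oxygen path has C3-C6 and O1-C7 as new bonds. The optimised saddle point here has lengths of 2.09 Å for C3-C6 and 2.47 Å for O1-C7 at the transition state of the exo substituted carbon at oxygen path. In bond order, C3-C6 has covered 45% of the way to its product bond order, and O1-C7 has covered 21% of the way to its product bond order.

The endo substituted carbon at oxygen path has the same two new bonds. Its saddle point shows lengths of 2.11 Å for C3-C6 and 2.75 Å for O1-C7 at the transition state of the endo substituted carbon at oxygen path. In bond order, C3-C6 has covered 43% of the way to its product bond order, and O1-C7 has covered 12% of the way to its product bond order.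

The endo substituted carbon at carbon path returns to C3-C7 and O1-C6. Its saddle point shows lengths of 2.33 Å for C3-C7 and 1.98 Å for O1-C6 at the transition state of the endo substituted carbon at carbon path. In bond order, C3-C7 has covered 33% of the way to its product bond order, and O1-C6 has covered 44% of the way to its product bond order.

The question of height comes next, and here the level is ωB97M-V/def2-TZVP//B3LYP-D3(BJ)/def2-SVP in the gas phase and the energies are given in electronic energy, unless something else is named; a barrier is counted from the separated molecules. The four saddle points line up in rising order of the barrier in electronic energy above the separated molecules at ωB97M-V/def2-TZVP//B3LYP-D3(BJ)/def2-SVP in the gas phase: the endo substituted carbon at oxygen path, 13.9 kcal/mol; the exo substituted carbon at oxygen path, 17.4 kcal/mol; the endo substituted carbon at carbon path, 18.7 kcal/mol; the exo substituted carbon at carbon path, 21.2 kcal/mol.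

For the verdict on the oxygen pairing, the endo substituted carbon at oxygen path is favoured over the exo substituted carbon at oxygen path, of the paths computed. In numbers, the barrier in electronic energy above the separated molecules at ωB97M-V/def2-TZVP//B3LYP-D3(BJ)/def2-SVP in the gas phase of the endo substituted carbon at oxygen path lies 3.5 kcal/mol below that of the exo substituted carbon at oxygen path. Between the two endo forms, the barrier in electronic energy above the separated molecules at ωB97M-V/def2-TZVP//B3LYP-D3(BJ)/def2-SVP in the gas phase of the endo substituted carbon at carbon path lies 4.8 kcal/mol above that of the endo substituted carbon at oxygen path. Across all four, the calculation has a range of 7.3 kcal/mol between the lowest and the highest value of the barrier in electronic energy above the separated molecules at ωB97M-V/def2-TZVP//B3LYP-D3(BJ)/def2-SVP in the gas phase in the series.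

Which new bond has come further in the oxygen pairing? At the transition state of the exo substituted carbon at oxygen path, O1-C7 is less advanced than C3-C6, and at the transition state of the endo substituted carbon at oxygen path, C3-C6 is further along than O1-C7. Where do the saddle points lie along their paths? The transition state is early in all four paths.

And the products? The four stand in rising order of the reaction energy in electronic energy between the separate, relaxed molecules of the two sides at ωB97M-V/def2-TZVP//B3LYP-D3(BJ)/def2-SVP in the gas phase: the exo substituted carbon at oxygen path, -33.3 kcal/mol, and the exo substituted carbon at carbon path, -33.0 kcal/mol, and the endo substituted carbon at oxygen path, -32.8 kcal/mol, and the endo substituted carbon at carbon path, -32.6 kcal/mol, about the same.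

The geometry step itself comes to a barrier of 5.5 kcal/mol in electronic energy above the separated molecules at B3LYP-D3(BJ)/def2-SVP in the gas phase on the exo substituted carbon at oxygen path. Beside it stands a barrier of 3.0 kcal/mol in electronic energy above the separated molecules at B3LYP-D3(BJ)/def2-SVP in the gas phase on the endo substituted carbon at oxygen path.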